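`c1coc([C:3]([CH:4]=[CH2:6])=[O:8])c1.C1C[CH:1]=[CH:5]1`

Two bonds to make, C6-C5 and O8-C1, and nothing to break outright, in this reaction: `c1coc([C:3]([CH:4]=[CH2:6])=[O:8])c1.C1C[CH:1]=[CH:5]1>>c1coc([C:3]2=[CH:4][CH2:6][C@H:5]3CC[C@H:1]3[O:8]2)c1`. Left side, two molecules: `C=CC(=O)c1ccco1` is a vinyl ketone with a furan on the carbonyl carbon, and `C1=CCC1` is cyclobutene. Right side, one molecule: `C1=C(c2ccco2)O[C@@H]2CC[C@@H]2C1`, a six-membered ring holding one oxygen, fused to a four-membered ring of carbons and carrying the furan.

The step drawn here, read from left to right, is a hetero-Diels-Alder reaction of a heterodiene with an alkene.

Reading the atoms off the drawing: the heterodiene is the chain O8, C3, C4, C6. In it, C3-O8 and C6-C4 are drawn double, and C4-C3, between them, is drawn single. The alkene is the pair C1 and C5, joined by the double bond of the four-membered ring. The two ends of the chain, O8 and C6, are the atoms that gain a new bond: C6 is joined to C5, and O8 is joined to C1.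

The old bonds change as well. C3-O8 drops to a single bond. C6-C4 drops to a single bond. C5-C1 drops to a single bond. C4-C3 rises to a double bond. My count for later: two bonds form, none breaks, four change order. The new ring in the product runs O8, C3, C4, C6, C5, C1 and back to O8, which makes six atoms as drawn.

Now what sits on the reacting atoms. C3 carries the furan, attached through the ring carbon next to the furan oxygen, and that group stays on C3 from left to right. C4 has one hydrogen. C6 is a methylene end with two hydrogens and no substituent. O8 has nothing on it beyond C3. On the alkene, C1 and C5 each have one hydrogen and one ring methylene, and those two methylene groups are bonded to each other. In the product, C5 holds C6, C1 holds O8, and C5-C1 is the edge shared by the two rings.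

At the saddle point the reacting atoms form a ring of six atoms, and the calculation has this arrangement as exo.

Energies are electronic, at B3LYP-D3(BJ)/def2-SVP in the gas phase, counted from the complex of the two partners; how far a bond has come means the share made of its change in Wiberg bond order between the path's two ends. 20.9 kcal/mol up to the saddle point, -28.8 kcal/mol from end to end of the path. At the saddle point C6-C5 measures 2.07 Å (bond order 0.44) and O8-C1 measures 2.17 Å (bond order 0.28). 36%: so far, on the mean, the two forming bonds have come at the saddle point; over 165 steps of the class, computed alike, the median is 35%, and the middle eight tenths run from 28% to 42%: this step lies inside that span. These steps split at their median reaction energy, -29.0 kcal/mol: the more downhill half has its saddle points at a median of 30%, the other half at 39%: in this class the bonds have come less far at the saddle points of the more downhill steps; this step is of the less downhill half. Three classes computed alike, in the order of their median reaction energies, each with that median and with the median of how far the bonds have come at its saddle points: a retro-Diels-Alder loss of dinitrogen from the bicyclic adduct of an azine and an alkene, 196 steps: -35.2 kcal/mol, 39%; this step's class, 165 steps: -29.0 kcal/mol, 35%; an ester pyrolysis (syn elimination of an acid from a carboxylic or carbonic ester), 54 steps: +9.6 kcal/mol, 53%. In 63 of every 100 steps of this step's class the bond that stands in C6-C5's place is further along at the saddle point than the one in O8-C1's, in 0 the other way round; in 37 the two are level or no call can be made; in this step C6-C5 is the further along. On a next step of this step's class allow for 7 points to either side of the class's median: eight of ten or more of its steps lie within that; less far the more downhill that next step is.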